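In `Br[C:1]#[N+:9][O-:7].COC[C:3](C)=[S:6]>>COC[C@:3]1(C)[O:7][N:9]=[C:1](Br)[S:6]1`, a bromine atom sits on C1, the carbon end of a nitrile oxide, and the other bonds of C1 run to N9, which carries the formal positive charge; O7, at the other end, carries the formal negative charge. The partner is a thioketone: C3 is double-bonded to S6 and carries a methyl group and a methoxymethyl group, whose methylene carbon stands directly on C3, with the ether oxygen one atom further out. The two molecules join at both ends of the nitrile oxide. C1-S6 forms between the nitrile oxide carbon and the sulfur, and O7-C3 forms between the nitrile oxide oxygen and the thiocarbonyl carbon, in the same step. C1-N9 drops to a double bond and S6-C3 drops to a single bond, and no bond is drawn as breaking. The product holds a new five-membered ring of two carbons, sulfur, oxygen and nitrogen, and carries no formal charges. C1 now bears S6 beside its bromine, and C3, drawn as a stereocentre, bears both O7 and S6.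

We have computed 34 reactions of this reaction's class ourselves and counted them into a card (the numbers of one class's reactions, counted together); as drawn, each of them is a 1,3-dipolar cycloaddition of a nitrile oxide to a thiocarbonyl group; they all pair a nitrile oxide with thioformaldehyde, a thioaldehyde whose thioformyl group stands on a saturated carbon or an aromatic ring, or a thioketone; they have 5 to 10 non-hydrogen atoms in all. Energies are electronic energies at ωB97M-V/def2-TZVP//B3LYP-D3(BJ)/def2-SVP in the gas phase; a barrier counts from the separated molecules. The card's barriers: median 2.5 kcal/mol; eight in ten from 0.9 kcal/mol to 5.2 kcal/mol. For a member left out, the estimate by the others' median lies 1.2 kcal/mol from its calculated barrier on the mean; it comes within two kcal/mol for 79% of the members. Estimated from the other members alone, this reaction's barrier is 2.5 kcal/mol. Computed, this reaction's barrier comes to 3.0 kcal/mol. The range of eight in ten of the card's barriers has this one inside it. The estimate stands 0.5 kcal/mol too low, which is smaller than the 1.2 kcal/mol that the card errs by on the mean. At the saddle point, eight of ten of the card's reactions show C1-S6 at 2.45 Å to 2.55 Å; estimate 2.49 Å, calculation 2.53 Å; eight of ten of the card's reactions show O7-C3 at 2.28 Å to 2.46 Å; estimate 2.36 Å, calculation 2.39 Å.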